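Notes to self on the fragmentation of `C=C(ON)N(C)C(N)=O`, labelled `C=[C:8]([O:5]N)[N:6](C)[C:1](N)=O`. Start with what the drawing shows. C8 is the inner carbon of a terminal alkene. It carries two heteroatoms: O5, which bears an amino group, and N6. N6 bears a methyl group and the carbonyl carbon C1. C1 has its own carbonyl oxygen and an amino group. So O5 and C1 are both one atom away from the C8-N6 link, and O5, C8, N6 and C1 are the reacting atoms.

The products are `C=[C:8]=[N:6]C` and `N[O:5][C:1](N)=O`. Comparing the drawings: C1-O5 forms, N6-C1 breaks, C8-O5 breaks, and N6-C8 rises to a double bond. The carbamoyl group ends up on oxygen, and the other fragment keeps the methyl group on N6 and the methylene end on C8. At the transition state the reacting atoms form a ring of four atoms.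

Now the expectations from the structures alone. The forecaster reasoned that O5 has to reach C1 before the nitrogen could let go of the carbonyl carbon, so it expected the new bond to run ahead of the N6-C1 cleavage. The loss of C8-O5 was expected to trail both. The forecaster concluded that this staggering would give a path in two stages, with the expulsion of O5 from C8 expected as a distinct phase beyond the transition state. The forecaster thought the attack would be costly, since the small ring and a carbonyl carbon fed by two nitrogen neighbours should both count against it. It reasoned that the cumulated product would be high in energy, so the transition state should be late.

Conventions before any numbers: barriers are counted from the minimum at the reactant end of the path; unless something else is named they are given in electronic energy, in the gas phase, at B3LYP-D3(BJ)/def2-SVP. Also, the bond orders are of Wiberg's kind, in the IAO basis.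

Walk the path from the reactant end. What to look at near the start is the distance between O5 and C1 set beside the two bonds that are still drawn in the reactant: 25% into the stretch of the path in which the bonds change, the electronic energy at B3LYP-D3(BJ)/def2-SVP in the gas phase stands at 28.7 kcal/mol above the minimum at the reactant end of the path; C1-O5 is 2.05 Å long (bond order 0.10), N6-C1 is 1.50 Å long (0.91), C8-O5 is 1.39 Å long (0.97).

Next question: how high is the top? At the saddle point the calculation finds a barrier in electronic energy above the minimum at the reactant end of the path at B3LYP-D3(BJ)/def2-SVP in the gas phase that comes to 67.2 kcal/mol. A single point on the same geometry yields a barrier in electronic energy above the minimum at the reactant end of the path at ωB97M-V/def2-TZVP//B3LYP-D3(BJ)/def2-SVP in the gas phase that comes to 69.6 kcal/mol. On the height, the blind forecast of 38.0 kcal/mol for the barrier in electronic energy above the minimum at the reactant end of the path at B3LYP-D3(BJ)/def2-SVP in the gas phase lies 29.2 kcal/mol under the calculated value.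

Where does the top sit along the bond changes? The blind forecast that the transition state would be late holds: judged by how far the bond changes have come, the transition state is late.

Now the sequence of the first two bonds. The forecast that C1-O5 would change before N6-C1 along the path stays open: the calculation does not settle it.

How many phases does the path have? As for its shape, the forecast that the path would run in two stages does not hold: along the path the bonds change in one stage.

Then go to the product end and check the same three contacts again, this time asking whether the two fragments are already recognisable as separate molecules: 97% into the stretch of the path in which the bonds change, the electronic energy at B3LYP-D3(BJ)/def2-SVP in the gas phase stands at 45.7 kcal/mol above the minimum at the reactant end of the path; C1-O5 is 1.42 Å long (bond order 0.90), N6-C1 is 2.34 Å long (0.05), C8-O5 is 2.21 Å long (0.05).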